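The question is what happens to the bonds in `N#CC/[C:7]([CH2:5]C#N)=[O+:8]/[O-:9]>>N#CC/[C:7](=[CH:5]/C#N)[O:8][OH:9]` and how high the barrier of this step stands. The bond H5-O9 has to be made and the bond H5-C5 has to be broken. The step drawn here, read from left to right, is a 1,4-shift of a hydrogen from the syn alkyl group of a carbonyl oxide to its end oxygen. The reactant `N#CC[C:7]([CH2:5]C#N)=[O+:8][O-:9]` is a carbonyl oxide whose central carbon C7 bears two cyanomethyl groups. C7 is double-bonded to O8, which carries the formal positive charge, and O8 is joined to the end oxygen O9, which carries the formal negative charge. C5 is the methylene carbon of one cyanomethyl group: it is bonded to C7, to a cyano group, to H5 and to one further hydrogen. In the product `N#C/[CH:5]=[C:7](/CC#N)[O:8][OH:9]`, C5-C7 rises to a double bond, C7-O8 drops to a single bond, O9 bears the former H5, and neither oxygen carries a formal charge. C5 now bears the cyano group and one hydrogen. Both barriers count from the reactant at its lowest located minimum, at B3LYP-D3(BJ)/def2-SVP, with geometries and harmonic frequencies of that level, as an ideal gas at 298.15 K and 1 atm; in this class one molecule passes through the saddle point. From electronic to Gibbs free energy a barrier adds three changes: zero-point energy, thermal enthalpy, and entropy times minus the temperature. This step has an electronic barrier of 16.6 kcal/mol; in free energy it stands at 14.6 kcal/mol: a correction of -2.0 kcal/mol. Over 52 counted steps of the class: a median correction of -2.5 kcal/mol, -3.5 kcal/mol to -2.1 kcal/mol for four in five; this step's correction lies over that range. With only the electronic barrier of a further step in hand: take off 2.5 kcal/mol, keep 1.0 kcal/mol as margin; at least four of five counted steps lay inside. For this step the median correction gives 14.1 kcal/mol, the computed barrier 14.6 kcal/mol: a gap of 0.5 kcal/mol, inside the margin; the margin is the longer of that range's two sides from the median, so a step beyond the end nearer the median can still lie inside it.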